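In `O=[CH:7][CH2:5][CH2:2][CH:1]=O>>[CH2:5]=[CH2:2].O=[CH:7][CH:1]=O`, the bond C1-C7 has to form, and the bonds C1-C2 and C5-C7 have to break. The steps classed with this one are steps that start from one molecule, taken from two public data sets and computed anew; they share one pattern of bonds with it: a carbon-carbon bond forms, two carbon-carbon bonds break and a carbon-carbon single bond becomes a double bond. Of a structure only the changing bonds, and which of them have an atom in common, decide on membership; 10 non-hydrogen atoms is the largest member's size.

What is the reactant? It is butanedial, one open chain of four carbons with an aldehyde group at each terminus. Along the chain, C7 is bonded to C5, C5 to C2, and C2 to C1.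

What sits on the reacting atoms? C1 and C7 are the two aldehyde carbons, and each bears one hydrogen and a doubly bonded oxygen. C2 and C5 are the two methylene carbons, and each bears two hydrogens.

Which change happens to which bond? One bond forms: C1-C7 joins the two aldehyde carbons, which share no bond in the reactant. Two bonds break: C1-C2 and C5-C7, each of which ties an aldehyde carbon to a methylene carbon. C2-C5, the bond between the methylene carbons, rises to a double bond.

What shape do the reacting atoms take at the saddle point? There, C1, C2, C5 and C7 form a ring of four atoms.

What is new in the products? There are two molecules. Ethanedial holds the new C1-C7 bond, and ethene holds the new C2-C5 double bond.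

One level throughout, B3LYP-D3(BJ)/def2-SVP, geometries and harmonic frequencies included; 298.15 K, an ideal gas at 1 atm; in this class one molecule passes through the saddle point; each barrier is taken from the minimum at the reactant end of the path. Zero-point energy, thermal enthalpy and entropy all change on the way up; the first two changes, and minus the temperature times the third, make the electronic barrier a free energy of activation. For this step the calculation gives 87.1 kcal/mol in electronic energy and 84.6 kcal/mol in free energy: its correction is -2.5 kcal/mol. Over 406 counted steps of the class: a median correction of -2.1 kcal/mol, -3.5 kcal/mol to -1.0 kcal/mol for four in five; this step's correction lies inside that range. To estimate a further step of this class, take 2.1 kcal/mol off its electronic barrier and expect to be within 1.4 kcal/mol, as for at least four in five counted steps. 87.1 kcal/mol less 2.1 kcal/mol leaves 85.0 kcal/mol; computed: 84.6 kcal/mol; the gap, 0.4 kcal/mol, lies inside the margin.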